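Notes on this step, for later use. Start with the aldehyde `C[CH:1]=[O:4]`: C1 carries a methyl group and one hydrogen and is double-bonded to O4. The partner `OO[C:7]1([OH:2])[CH2:5]O1` holds a three-membered ring made of C7, C5 and one oxygen. C5 is the methylene end of that ring. Besides the ring oxygen and C5, C7 bears a hydroperoxy group and the hydroxyl group O2-H2.

The product is `C[CH:1]([OH:4])[CH2:5]O[C:7](=[O:2])OO`. Reading across the drawings, two bonds form, C1-C5 and O4-H2, and two break, C5-C7 and O2-H2. H2 moves from O2 to O4, and C5 moves from C7 to C1. C1-O4 drops to a single bond, and C7-O2 rises to a double bond. The ring oxygen stays bound to both C5 and C7, and the three-membered ring opens.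

The saddle point and the minima on both sides were optimised at B3LYP-D3(BJ)/def2-SVP, and at the saddle point the reacting atoms form a ring of six atoms. Every other level here is a single point on those geometries. How high is the barrier at the geometry's own level? How far does the number differ at each of the other two levels, and in which direction?

Unless something else is named, an energy here is an electronic energy at B3LYP-D3(BJ)/def2-SVP in the gas phase, and a barrier is counted from the separated molecules. The step faces a barrier in electronic energy above the separated molecules at B3LYP-D3(BJ)/def2-SVP in the gas phase that comes to 19.9 kcal/mol.

Now the first of the single points. For this step it returns a barrier in electronic energy above the separated molecules at M06-2X/def2-TZVP//B3LYP-D3(BJ)/def2-SVP in the gas phase that comes to 26.3 kcal/mol. Set against B3LYP-D3(BJ)/def2-SVP, M06-2X/def2-TZVP//B3LYP-D3(BJ)/def2-SVP raises the barrier, counted from the separated molecules, by 6.3 kcal/mol, both in electronic energy in the gas phase.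

On to the second single point. Here the step has a barrier in electronic energy above the separated molecules at ωB97M-V/def2-TZVP//B3LYP-D3(BJ)/def2-SVP in the gas phase that comes to 27.6 kcal/mol. Set against B3LYP-D3(BJ)/def2-SVP, ωB97M-V/def2-TZVP//B3LYP-D3(BJ)/def2-SVP raises the barrier, counted from the separated molecules, by 7.7 kcal/mol, both in electronic energy in the gas phase.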